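In `C[CH:3](C)[CH:7](O)[CH2:4]C[C:5](N)=[CH2:6]>>C[C:3](C)=[CH:7]O.N[C:5]1([CH3:6])C[CH2:4]1`, C6-H3 and C5-C4 form while H3-C3 and C4-C7 break. H3 travels from C3, the carbon with two methyl groups, to C6, the methylene end of the double bond at C5. C3-C7 rises to a double bond and C5-C6 drops to a single bond. C7 keeps its hydroxyl group and C5 keeps its amino group. One molecule thus becomes two: the fragment from C3 and C7 is an enol, and C5, C4 and the methylene group between them make a three-membered ring, with C6 now a methyl group on C5. At the saddle point the reacting atoms form a ring of six atoms: C3, H3, C6, C5, C4 and C7. This saddle point and the minima on both sides were optimised at B3LYP-D3(BJ)/def2-SVP; each further level below is a single point on those geometries. How high is the barrier of this step, and what is the energy between the two ends of the path? How far do these numbers differ from one level to another? The level is B3LYP-D3(BJ)/def2-SVP in the gas phase and the energies are given in electronic energy, unless something else is named; a barrier is counted from the minimum at the reactant end of the path. The optimised structures give a barrier in electronic energy above the minimum at the reactant end of the path at B3LYP-D3(BJ)/def2-SVP in the gas phase that comes to 87.7 kcal/mol. The step comes with a 29.1 kcal/mol reaction energy in electronic energy between the minima at the two ends of the path at B3LYP-D3(BJ)/def2-SVP in the gas phase. Next comes a barrier in electronic energy above the minimum at the reactant end of the path at B3LYP/def2-SVP//B3LYP-D3(BJ)/def2-SVP in the gas phase that comes to 89.5 kcal/mol. Beside it stands a 26.1 kcal/mol reaction energy in electronic energy between the minima at the two ends of the path at B3LYP/def2-SVP//B3LYP-D3(BJ)/def2-SVP in the gas phase. At B3LYP-D3(BJ)/def2-SVP, in electronic energy, the D3(BJ) dispersion term lowers the barrier, counted from the minimum at the reactant end of the path, by 1.8 kcal/mol. The next level differs in functional and in basis set. Its single points give a barrier in electronic energy above the minimum at the reactant end of the path at M06-2X/def2-TZVP//B3LYP-D3(BJ)/def2-SVP in the gas phase that comes to 95.6 kcal/mol. The step then comes with a 25.9 kcal/mol reaction energy in electronic energy between the minima at the two ends of the path at M06-2X/def2-TZVP//B3LYP-D3(BJ)/def2-SVP in the gas phase. In electronic energy in the gas phase, the change from B3LYP-D3(BJ)/def2-SVP to M06-2X/def2-TZVP//B3LYP-D3(BJ)/def2-SVP raises the barrier, counted from the minimum at the reactant end of the path, by 7.9 kcal/mol. A final level keeps that basis set and changes the functional. This level gives a barrier in electronic energy above the minimum at the reactant end of the path at ωB97M-V/def2-TZVP//B3LYP-D3(BJ)/def2-SVP in the gas phase that comes to 96.9 kcal/mol. Beside it stands a 27.6 kcal/mol reaction energy in electronic energy between the minima at the two ends of the path at ωB97M-V/def2-TZVP//B3LYP-D3(BJ)/def2-SVP in the gas phase. In electronic energy in the gas phase, the change from B3LYP-D3(BJ)/def2-SVP to ωB97M-V/def2-TZVP//B3LYP-D3(BJ)/def2-SVP raises the barrier, counted from the minimum at the reactant end of the path, by 9.1 kcal/mol.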